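`C[Si](C)(C)C[C@@H:9]1[CH:8]=[CH:1][CH:7]=[CH:5]1`

Two bonds to hydrogen carry this step: H9-C9 breaks and H9-C5 forms. In the reactant `C[Si](C)(C)C[C@@H:9]1[CH:8]=[CH:1][CH:7]=[CH:5]1` the atom C9 is the one saturated carbon of a five-membered ring. It bears H9 and the methylene group that leads to the trimethylsilyl group. C5 is its direct neighbour in the ring, so H9 passes between two adjacent carbons. The two double bonds of the ring have to be redrawn in the same step. C9-C8 rises to a double bond, and C8-C1 drops to a single bond. C1-C7 rises to a double bond, and C7-C5 drops to a single bond. In the product `C[Si](C)(C)C[C:9]1=[CH:8][CH:1]=[CH:7][CH2:5]1` the saturated ring carbon is C5, which now holds two hydrogens, and C9 is an alkene carbon that still bears the silylmethyl side chain. The whole change reads `C[Si](C)(C)C[C@@H:9]1[CH:8]=[CH:1][CH:7]=[CH:5]1>>C[Si](C)(C)C[C:9]1=[CH:8][CH:1]=[CH:7][CH2:5]1`.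

The saddle point and the minima on both sides were optimised at B3LYP-D3(BJ)/def2-SVP in the gas phase. Every other level enters as a single point on these structures. What is open is this: how high is the barrier at the geometry's own level, what do the other levels give for it, and what is the part of the dispersion term? As the convention for the energies, barriers are counted from the reactant at its lowest located minimum; unless something else is named they are given in electronic energy, in the gas phase, at B3LYP-D3(BJ)/def2-SVP.

The hydrogen shift has a 22.5 kcal/mol barrier in electronic energy above the reactant at its lowest located minimum at B3LYP-D3(BJ)/def2-SVP in the gas phase. Leaving out the dispersion term gives a 21.2 kcal/mol barrier in electronic energy above the reactant at its lowest located minimum at B3LYP/def2-SVP//B3LYP-D3(BJ)/def2-SVP in the gas phase. The third level in the set yields a 19.9 kcal/mol barrier in electronic energy above the reactant at its lowest located minimum at PBE0-D3(BJ)/def2-TZVP//B3LYP-D3(BJ)/def2-SVP in the gas phase.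

The reaction energies are taken in the same sequence of levels. From `C[Si](C)(C)CC1C=CC=C1` to `C[Si](C)(C)CC1=CC=CC1` the calculation finds a -5.1 kcal/mol reaction energy in electronic energy between the separate, relaxed molecules of the two sides at B3LYP-D3(BJ)/def2-SVP in the gas phase. The level that lacks the dispersion term has a -6.3 kcal/mol reaction energy in electronic energy between the separate, relaxed molecules of the two sides at B3LYP/def2-SVP//B3LYP-D3(BJ)/def2-SVP in the gas phase. The third level comes to a -5.9 kcal/mol reaction energy in electronic energy between the separate, relaxed molecules of the two sides at PBE0-D3(BJ)/def2-TZVP//B3LYP-D3(BJ)/def2-SVP in the gas phase.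

Now the shifts of the barrier. For the dispersion term, at B3LYP-D3(BJ)/def2-SVP, in electronic energy, the D3(BJ) dispersion term raises the barrier, counted from the reactant at its lowest located minimum, by 1.3 kcal/mol. For the remaining level, set against B3LYP-D3(BJ)/def2-SVP, PBE0-D3(BJ)/def2-TZVP//B3LYP-D3(BJ)/def2-SVP lowers the barrier, counted from the reactant at its lowest located minimum, by 2.6 kcal/mol, both in electronic energy in the gas phase.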